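`CC[C:3]#[N+:7][CH2-:2].C/[CH:1]=[CH:4]\OC(F)(F)F>>CC[C:3]1=[N:7][CH2:2][C@H:1](C)[C@@H:4]1OC(F)(F)F`

`CC[C:3]#[N+:7][CH2-:2].C/[CH:1]=[CH:4]\C(F)(F)F>>CC[C:3]1=[N:7][CH2:2][C@H:1](C)[C@@H:4]1C(F)(F)F`

The pair shown is made of two reactions of a single class: from left to right as drawn, a 1,3-dipolar cycloaddition of a nitrile ylide to an alkene each time.

Both reactions start from the same nitrile ylide, which has an ethyl group on C3, a triple bond from C3 to N7, a positive charge on N7 and a negative charge on the methylene carbon C2. Its partner on the left-hand side is in each case an alkene with a double bond between C1 and C4 and a methyl group on C1. The right-hand side of each reaction is one uncharged molecule with a five-membered ring. In ring order, its atoms are C3, N7, C2, C1 and C4. This molecule has two bonds that the left-hand side lacks: C3-C4 forms and C2-C1 forms. No bond is gone outright: C4-C1 drops to a single bond, and the triple bond at N7 is a double bond on the right-hand side, with both formal charges gone. The one changed group is the substituent on C4. The trifluoromethoxy member joins this group to C4 through its oxygen atom; the trifluoromethyl member joins it to C4 through its carbon atom. On the left-hand side the group sits on an alkene carbon, and on the right-hand side on the ring carbon bonded to C3 and C1. On each side, then, it stands directly on an atom whose bonds change.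

Neither the kind of energy nor the level changes: each number is an electronic reaction energy at B3LYP-D3(BJ)/def2-SVP; either member's reaction energy is a difference between the separate, relaxed molecules of the two sides: right-hand side less left-hand side; lower means further towards the negative; at 1.0 kcal/mol or less apart, two reaction energies are too close to call; structures are not part of the comparison: reactants and products are the gas-phase ones in both media.

The trifluoromethoxy member's reaction energy in the gas phase amounts to -71.4 kcal/mol, the trifluoromethyl member's to -74.0 kcal/mol: a difference of 2.6 kcal/mol, and the trifluoromethyl member lies lower.

For the reaction energy in a conductor-like polarizable continuum model of acetonitrile the calculation returns -71.0 kcal/mol for the trifluoromethoxy member and -73.0 kcal/mol for the trifluoromethyl member; the trifluoromethyl member's reaction energy is the lower of the two, by 2.0 kcal/mol.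

The difference, the trifluoromethyl member's reaction energy less the trifluoromethoxy member's, is what a formal exchange would cost or give: the trifluoromethyl member's reaction forwards together with the trifluoromethoxy member's backwards.

The shifts from the gas phase to the conductor-like model of acetonitrile are +0.4 kcal/mol (the trifluoromethoxy member) and +1.0 kcal/mol (the trifluoromethyl member); the difference reads -2.6 kcal/mol in the gas phase and -2.0 kcal/mol in the conductor-like model of acetonitrile and so changes by 0.6 kcal/mol.

The count for this class covers 149 pairs built from 176 reactions: the median shift of a reaction energy is 0.5 kcal/mol in size, the median change of a difference 0.4 kcal/mol; eight in ten differences change by 0.6 kcal/mol or less; 115 pairs can be ranked in the gas phase, and in the conductor-like model of acetonitrile the ranking is unchanged in 111, reversed in none and lost, as too close, in 4; this pair was itself counted.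

For one more pair from the class, the difference in the gas phase is kept as the estimate in the conductor-like model of acetonitrile, with 0.6 kcal/mol either way covering eight cases out of ten; the ranking is kept in 111 of 115 ranked pairs; single reaction energies are shifted more, but less than twice as much: 0.5 kcal/mol against 0.4 kcal/mol in the median; agreement between the two settings is counted; the accuracy of the continuum model is a separate matter.

This pair: a change of 0.6 kcal/mol in the difference, within the 0.6 kcal/mol that covers eight pairs in ten; the trifluoromethyl member stays the lower member, in the gas phase and in the conductor-like model of acetonitrile.

How often such an estimate holds was counted on some computed cases of the class; for further cases it may hold less often.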